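`C[Si](C)(C)[O:5][C:1][CH3:3]`

Two bonds are at stake here, H3-C1 and H3-C3, in the reaction `C[Si](C)(C)[O:5][C:1][CH3:3]>>C[Si](C)(C)[O:5][CH:1]=[CH2:3]`. The step drawn here, read from left to right, is a 1,2-shift of hydrogen in a singlet carbene. On the left stands the carbene `[CH3:3][C:1][O:5][Si](C)(C)C`: its carbene carbon C1 has two neighbours, the methyl carbon C3 and the oxygen O5, and carries no hydrogen. O5 links C1 to a silicon atom bearing three methyl groups. On the right stands the silyl vinyl ether `[CH2:3]=[CH:1][O:5][Si](C)(C)C`. The H3-C1 bond is new on the product side, and the H3-C3 bond is gone: H3 passes from C3 to C1. C3-C1 rises to a double bond. C3, a methyl carbon with three hydrogens on the left, is a methylene end with two hydrogens on the right, and C1 has three neighbours there, C3, O5 and the former H3. Neither side carries a formal charge. Electronic energies in the gas phase are used throughout; reaction energies are differences between the reactant and the product, each at its lowest located minimum; both levels are run on one set of geometries, from B3LYP-D3(BJ)/def2-SVP. At M06-2X/def2-TZVP this step's reaction energy is -51.6 kcal/mol; at ωB97M-V/def2-TZVP it is -49.1 kcal/mol; that is a shift of +2.5 kcal/mol. For this class (117 counted steps), the shift has its median at +2.5 kcal/mol; +1.8 kcal/mol to +3.1 kcal/mol holds eight of ten; this step, one of those counted, lies inside that span. With a further step of this class in hand, the reaction energy at ωB97M-V/def2-TZVP is estimated as the one at M06-2X/def2-TZVP plus 2.5 kcal/mol; the margin is 0.7 kcal/mol, that span's farthest reach from its median; such a margin covers the move from one level to the other and says nothing of the error left at the second. On this step -51.6 kcal/mol plus 2.5 kcal/mol gives -49.1 kcal/mol, which is the value computed at ωB97M-V/def2-TZVP to the tenth.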